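The forecaster could see the structures and the bonds that change, and no number from any calculation. The reaction as drawn is `C(=O)(c1ccc(cc1)C)c1[c:3](c(cc(C(c2ccccc2)=O)c1)C)[O-:7].C(=C)[CH2:2][Br:5]>>[CH2:2]([O:7][c:3]1c(cc(cc1C)C(c1ccccc1)=O)C(c1ccc(C)cc1)=O)C=C.[Br-:5]`. In the substrate, O7 carries the negative charge and sits on the ring carbon C3. A methyl group stands on one neighbouring ring carbon, an aroyl group stands on the other, and a benzoyl group stands opposite C3. In the allyl bromide, the bromine sits on the methylene carbon C2, next to the vinyl group. Between the two sides, O7-C2 forms and C2-Br5 breaks.

As drawn, the step is a displacement of halide from an alkyl halide by an aryloxide.

The forecaster pictured O7 attacking C2 from the back in one step with bromide leaving. It reasoned that the neighbouring vinyl group would help because its pi system should overlap with the partly vacant orbital at C2. Bromide was expected to be a good leaving group. The forecaster judged the oxygen a poor nucleophile. It reasoned that the charge on O7 would be spread into the ring and onto two carbonyl groups. The anion should then be much less basic than plain phenoxide, and the driving force should be reduced. The forecaster expected a barrier above that of an unstabilised phenoxide. It inferred from the weak nucleophile and the smaller driving force how long C2-Br5 and O7-C2 should be at the saddle point.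

Now for the number a bench chemist asks about first.

The origin of both geometries and energies is a neural network potential, OrbMol v2.

Barriers start from the partners' complex, in gas-phase free energy (1 atm, 298 K, Grimme's treatment of low modes), if nothing else is said. For this step the calculation gives a barrier of 18.1 kcal/mol. The blind guess of 16.0 kcal/mol for the barrier lies 2.1 kcal/mol under the calculated value. The path was traced from a single starting conformer.

Next comes the look of the saddle point. GFN2-xTB gave both the charges and the Wiberg bond orders. The two bonds being made and broken appear as O7-C2 with a bond order of 0.36 in the transition state and C2-Br5 with a bond order of 0.39. The bond from the ring to the oxygen appears as C3-O7 with a bond order of 1.33. Turning to the two molecules, the substrate has given up charge at the saddle point, and the allyl bromide has taken up charge at the saddle point.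

Now the lengths, starting on the bromine side. The allyl bromide has C2-Br5 measuring 1.97 Å at the start of the path, and the computed saddle point has C2-Br5 at 2.57 Å in the transition state. The forecast of 2.38 Å for C2-Br5 is 0.19 Å shorter than the calculated value.

On the oxygen side, the computed product has O7-C2 at 1.45 Å at the end of the path, and the saddle point has O7-C2 measuring 1.96 Å in the transition state. The forecast of 2.02 Å for O7-C2 is 0.06 Å longer than the calculated value. The potential aims to copy ωB97M-V in def2-TZVPD.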